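The question is this: for `[N-:9]=[N+:4]=[O:8].C[C:1](C1CCCC1)=[CH2:5]>>C[C@:1]1(C2CCCC2)[O:8][N:4]=[N:9][CH2:5]1`, how high is the barrier, how long are the two forming bonds at the transition state, and where on the path does that transition state stand?

On seeing the structures, the forecaster thought that nitrous oxide would be a poor dipole. As drawn, from left to right, this step is a 1,3-dipolar cycloaddition of nitrous oxide to an alkene. Partner A is `[N-:9]=[N+:4]=[O:8]`, which bears N4, O8 and N9, and partner B is `[CH2:5]=[C:1](C)C1CCCC1`, which bears C1 and C5. The forecaster reasoned that partner A would have to bend to make its two new bonds. It reasoned that the dipole would give up stabilisation on the way. The forecaster judged the alkene an ordinary one, and it expected only a small electron-donating push from the methyl and cyclopentyl groups on C1. The forecaster concluded that the step should be slow. The forecaster argued that the two alkyl groups on C1 would stabilise cation-like character there. N9 was thought to close in on C5 at the transition state, and O8 should still stand away from C1. The forecaster concluded that the transition state would be central overall.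

The drawn structures fix the task. O8 must bond to C1 and N9 must bond to C5, which closes a five-membered ring of C1, O8, N4, N9 and C5. The C1-C5 double bond drops to a single bond, and so does O8-N4. C1 keeps its methyl and cyclopentyl groups.

How does the path run? The path has a single stage. How high is it? Unless something else is named, barriers are counted from the complex of the two partners and given in electronic energy, in the gas phase, at ωB97X-D/def2-TZVP//B3LYP-D3(BJ)/def2-SVP. As a first figure, the calculation gives a 21.2 kcal/mol barrier at B3LYP-D3(BJ)/def2-SVP in the gas phase, in electronic energy, above the separated molecules. The figure that the question asks for is a 32.1 kcal/mol barrier at ωB97X-D/def2-TZVP//B3LYP-D3(BJ)/def2-SVP in the gas phase, in electronic energy, above the complex of the two partners. The blind forecast of 30.0 kcal/mol for the barrier in electronic energy above the complex of the two partners at ωB97X-D/def2-TZVP//B3LYP-D3(BJ)/def2-SVP in the gas phase came out 2.1 kcal/mol too low. Across the whole step, the calculation places a reaction energy of -8.1 kcal/mol at ωB97X-D/def2-TZVP//B3LYP-D3(BJ)/def2-SVP in the gas phase, in electronic energy, between the minima at the two ends of the path.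

What does the transition state cost each partner? The electronic distortion energy of partner A at B3LYP-D3(BJ)/def2-SVP in the gas phase, 33.9 kcal/mol, is larger than that of partner B, 9.0 kcal/mol. Between them the calculation finds an electronic interaction energy of -21.8 kcal/mol between the two distorted partners at the transition state at B3LYP-D3(BJ)/def2-SVP in the gas phase. How do the frontier orbitals of the partners face each other? The gap from the HOMO of partner A to the LUMO of partner B at B3LYP-D3(BJ)/def2-SVP, 9.9 eV, is larger than the gap from the HOMO of partner B to the LUMO of partner A at B3LYP-D3(BJ)/def2-SVP, 6.2 eV.

Now the bonds themselves. At the nitrogen end, the optimised structure has N9-C5 measuring 2.01 Å at the transition state, set against N9-C5 measuring 1.47 Å at the product end of the path. The blind forecast of 2.05 Å for N9-C5 at the transition state came out 0.04 Å too long, which counts as a hit. The oxygen end shows O8-C1 measuring 2.16 Å, and the closed ring has O8-C1 measuring 1.46 Å at the product end of the path. The blind forecast of 2.45 Å for O8-C1 at the transition state came out 0.29 Å too long.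

Charges are IAO charges and bond orders are Wiberg bond orders in the IAO basis, at B3LYP-D3(BJ)/def2-SVP. Where has the charge gone by the saddle point? Partner B has given up 0.19 e of charge at the transition state, and partner A has taken up 0.19 e of charge at the transition state. The two old bonds in the reacting frame stand at a bond order of 1.46 for C1-C5 at the transition state and a bond order of 1.39 for O8-N4. The new bonds have a bond order of 0.45 for N9-C5 and a bond order of 0.28 for O8-C1. How far along does that place them? N9-C5 stands at 45% of its change in bond order, and O8-C1 stands at 31% of its change in bond order. The two forming bonds have made 38% of their change in bond order on average. The blind forecast that the transition state would be central does not hold: the transition state is early.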